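The groups at the reacting atoms can be read from the labelled reaction `COC(=O)C[C:3]([CH2:1][CH2:8][CH:7]=[CH2:4])=[CH2:6]>>COC(=O)C[C:3](=[CH2:1])[CH2:6][CH2:4][CH:7]=[CH2:8]`. Reactant and product are open chains with the same constitution, each with two carbon-carbon double bonds, and the labels tell the two apart. In the reactant, C3 is the one reacting atom that bears a carbon substituent from outside the reacting chain: a methylene group joined to the methyl ester group. The carbonyl carbon of that ester stands two bonds from C3 and is none of the reacting atoms. C6 and C4 are methylene ends of the two double bonds, C7 bears one hydrogen, and C1 and C8 are the two methylene links between C3 and C7.

The step drawn here, read from left to right, is a Cope rearrangement.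

In the reactant the reacting atoms run along the chain in the order C6, C3, C1, C8, C7, C4, with a double bond at each end of that sequence and C8-C1 as the single bond in the middle. In the step, C4-C6 forms between the two methylene ends, and C8-C1 breaks. The double bonds shift along the chain: C4-C7 drops to a single bond, C3-C6 drops to a single bond, C7-C8 rises to a double bond, and C1-C3 rises to a double bond. In the product, C1 and C8 are the methylene ends of the double bonds, while C6 and C4 form the single-bonded link between C3 and C7. C3 begins and ends the step with three carbon neighbours: C1, C6 and the methylene group of the ester arm. The bond from C3 to that arm stays out of the list of changing bonds, and the ester group keeps all its bonds. C7 keeps its one hydrogen, and every bond that changes joins carbon to carbon. At the saddle point, the reacting atoms C1, C3, C6, C4, C7 and C8 form a ring of six atoms with a chair shape.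

A bond's progress is the share made of its change in Wiberg bond order from end to end of the path; the energies, electronic, in the gas phase, at B3LYP-D3(BJ)/def2-SVP, count from the minimum at the reactant end of the path. The step has a barrier of 30.9 kcal/mol and a reaction energy of +0.3 kcal/mol. The saddle point in numbers: C4-C6 2.07 Å (bond order 0.49) and C8-C1 2.06 Å (bond order 0.49). The 509 steps of its class, computed alike, have a median of 49% for how far the two forming and breaking bonds have come at the saddle point, and eight of ten lie between 47% and 53%; here it is 50% on the mean: this step lies inside that span. Halved at the median of their reaction energies, -2.0 kcal/mol, these steps show a median of 48% at the saddle points of the half with the lower reaction energies and of 50% in the other half: in this class the bonds have come less far at the saddle points of the steps with the lower reaction energies; this step is of the half with the higher reaction energies. Beside two other classes computed alike, from the most downhill on, each with its median reaction energy and the median of how far the bonds have come at its saddle points: a 1,3-dipolar cycloaddition of an azomethine imine to an alkyne, 57 steps: -58.7 kcal/mol, 24%; a 1,3-dipolar cycloaddition of an azide to an alkene, 434 steps: -21.0 kcal/mol, 35%; this step's class, 509 steps: -2.0 kcal/mol, 49%. In this step's class the bonds have come within 4 points of the class's median in eight of ten or more of the steps: so much to allow for on a next step of the class; less far the lower that next step's reaction energy.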